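`CO[C:3](=O)[CH-:4][N+:1](C)(C)[CH2:2][C:9](Br)=[CH2:8]`

Beside the carbanion carbon C4 in the drawn step, `CO[C:3](=O)[CH-:4][N+:1](C)(C)[CH2:2][C:9](Br)=[CH2:8]>>CO[C:3](=O)[C@@H:4]([CH2:8][C:9](Br)=[CH2:2])[N:1](C)C`, stand the ester carbon C3 and the nitrogen N1. C4 bears a hydrogen and the formal negative charge, while N1 bears the formal positive charge and two methyl groups. N1 is also bound to the methylene carbon C2, which leads on to C9. That carbon carries the bromine and a double bond to the methylene end C8. The step drawn here, read from left to right, is a [2,3]-sigmatropic rearrangement of an allylic sulfonium or ammonium ylide. C8-C4 forms and C2-N1 breaks. C9-C2 rises to a double bond, and C8-C9 drops to a single bond. In the product, C4 carries its hydrogen, the ester group, the dimethylamino nitrogen N1 and the methylene carbon C8, and C9 keeps the bromine.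

From the structures the forecaster expected a barrier kept down by the ester group's stabilisation of the ylide and by a well-organised transition state, though the first reason is mistaken, since stabilising the reactant in itself tends to raise the barrier. For the energy of the whole step, the forecaster reasoned that the ylide was a high-energy species. It expected charge neutralisation and the trade of a carbon-nitrogen bond for a stronger carbon-carbon bond to carry the neutral product below the ylide.

Unless something else is named, barriers are counted from the reactant at its lowest located minimum and given in electronic energy, in the gas phase, at ωB97M-V/def2-TZVP//B3LYP-D3(BJ)/def2-SVP. For the saddle point, the calculation yields a barrier of 12.3 kcal/mol above the reactant at its lowest located minimum, in electronic energy at ωB97M-V/def2-TZVP//B3LYP-D3(BJ)/def2-SVP in the gas phase. The blind forecast of 14.0 kcal/mol for the barrier in electronic energy above the reactant at its lowest located minimum at ωB97M-V/def2-TZVP//B3LYP-D3(BJ)/def2-SVP in the gas phase turned out 1.7 kcal/mol too high, which counts as a hit.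

The same structures serve for a comparison. One set of structures, the saddle point and the minima on both sides as optimised at B3LYP-D3(BJ)/def2-SVP, gives a barrier in electronic energy above the reactant at its lowest located minimum in the gas phase of 5.1 kcal/mol at B3LYP-D3(BJ)/def2-SVP, 4.7 kcal/mol at B3LYP-D3(BJ)/6-31G(d), 5.0 kcal/mol at B3LYP-D3(BJ)/def2-TZVP, 10.7 kcal/mol at ωB97X-D/def2-TZVP and 12.3 kcal/mol at ωB97M-V/def2-TZVP. The reference for each comparison is the level of the geometry. In electronic energy in the gas phase, the change from B3LYP-D3(BJ)/def2-SVP to B3LYP-D3(BJ)/6-31G(d)//B3LYP-D3(BJ)/def2-SVP moves the barrier, counted from the reactant at its lowest located minimum, by 0.4 kcal/mol: the two values count as about the same. The next basis set goes through the same comparison: in electronic energy in the gas phase, the change from B3LYP-D3(BJ)/def2-SVP to B3LYP-D3(BJ)/def2-TZVP//B3LYP-D3(BJ)/def2-SVP moves the barrier, counted from the reactant at its lowest located minimum, by 0.1 kcal/mol: the two values count as about the same. A change of functional completes the series: in electronic energy in the gas phase, the change from B3LYP-D3(BJ)/def2-SVP to ωB97X-D/def2-TZVP//B3LYP-D3(BJ)/def2-SVP raises the barrier, counted from the reactant at its lowest located minimum, by 5.6 kcal/mol.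

The step leads on to the neutral amine `C=C(Br)C[C@H](C(=O)OC)N(C)C`. The path closes with a reaction energy that comes to -36.9 kcal/mol between the minima at the two ends of the path, in electronic energy at B3LYP-D3(BJ)/def2-SVP in the gas phase. The same path has a reaction energy that comes to -36.9 kcal/mol between the minima at the two ends of the path, in electronic energy at ωB97M-V/def2-TZVP//B3LYP-D3(BJ)/def2-SVP in the gas phase. The step delivers a reaction energy that comes to -38.7 kcal/mol between the reactant and the product, each at its lowest located minimum, in electronic energy at ωB97M-V/def2-TZVP//B3LYP-D3(BJ)/def2-SVP in the gas phase. The blind forecast of -45.0 kcal/mol for the reaction energy in electronic energy between the reactant and the product, each at its lowest located minimum at ωB97M-V/def2-TZVP//B3LYP-D3(BJ)/def2-SVP in the gas phase turned out 6.3 kcal/mol too low.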